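In `Br[C:4]#[N+:9][O-:6].O=C[C:7](Cl)=[CH2:1]>>O=C[C@@:7]1(Cl)[O:6][N:9]=[C:4](Br)[CH2:1]1`, bromine sits on C4, chlorine and an aldehyde group sit on C7, and C1 is a methylene end carrying two hydrogens. The step drawn here, read from left to right, is a 1,3-dipolar cycloaddition of a nitrile oxide to an alkene. The nitrile oxide `[O-:6][N+:9]#[C:4]Br` has a triple bond C4-N9, with a formal positive charge on N9 and a formal negative charge on O6. The alkene `[CH2:1]=[C:7](Cl)C=O` has a double bond C1-C7. Two bonds form: C4-C1 joins the carbon end of the nitrile oxide to the methylene end of the alkene, and O6-C7 joins its oxygen to the carbon bearing chlorine. C1-C7 drops to a single bond, and C4-N9 is drawn double in the product `O=C[C@:7]1(Cl)[CH2:1][C:4](Br)=[N:9][O:6]1`, which carries no formal charges. This product is a five-membered ring, with C7 drawn as a stereocentre. Every structure stays as optimised in the gas phase; a solvent model changes the energy alone; a barrier is counted from the separated molecules; barriers are told in electronic energy, at B3LYP-D3(BJ)/def2-SVP. In the gas phase this step's barrier is 2.3 kcal/mol; in a conductor-like polarizable continuum model of toluene it is 2.8 kcal/mol, and the shift is +0.5 kcal/mol. Across the 1,540 steps counted in this class, the median of the shifts is +0.9 kcal/mol, and +0.5 kcal/mol to +1.5 kcal/mol is the span of eight in ten; this step, itself counted, lies at the lower edge of that span. Should a further step of the class come up, the estimate of the barrier in the conductor-like model of toluene is the value in the gas phase plus 0.9 kcal/mol; that estimate has a margin of 0.6 kcal/mol, the span's greatest distance from the median; the margin is on the shift alone, not on how true the continuum model is; the margin of this class is larger than half of its median shift (0.6 kcal/mol against 0.9 kcal/mol): in eight of ten counted steps the barrier shifts the same way, by +0.5 kcal/mol at one end and +1.5 kcal/mol at the other. With this step's own numbers the rule reads 2.3 kcal/mol plus 0.9 kcal/mol, or 3.2 kcal/mol; computed in the conductor-like model of toluene, the barrier is 2.8 kcal/mol; the gap, 0.4 kcal/mol, lies inside the margin; with nothing added the gap would be 0.5 kcal/mol.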